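How high is the barrier for `C=C/[CH:7]=[C:9](c1ccccn1)\[CH:6]=[CH:2]/[CH3:4]>>C=C[CH2:7]/[C:9](c1ccccn1)=[CH:6]\[CH:2]=[CH2:4]`, and what happens to that number at other levels of theory?

Start with the bonds that have to be made and broken. H4 sits on C4 in the reactant and on C7 in the product, so H4-C7 forms and H4-C4 breaks. C4 is the methyl carbon at the end of one arm on C9, and C7 is the carbon of the other arm that is drawn double to C9. Count along the chain from C4 through C2, C6 and C9 to C7: that makes five carbon atoms. The drawing changes along this chain too: C4-C2 rises to a double bond, C6-C9 rises to a double bond, C2-C6 drops to a single bond and C9-C7 drops to a single bond. The pyridine ring on C9 is drawn alike on both sides.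

As drawn, from left to right, this step is a [1,5]-sigmatropic hydrogen shift.

The saddle point and the minima on both sides were optimised at B3LYP-D3(BJ)/def2-SVP, the geometry's own level. Every other level named here is a single point on those geometries. Three questions are open now. What does going to each other level do to the barrier? How high is the barrier at each level? What is the reaction energy at each of them?

For the energies that come next, the level is B3LYP-D3(BJ)/def2-SVP in the gas phase, the energies are given in electronic energy and a barrier is counted from the reactant at its lowest located minimum, unless something else is named.

Take the shifts before the barriers themselves. The opening case keeps the basis set and removes the dispersion term. At B3LYP-D3(BJ)/def2-SVP, in electronic energy, the D3(BJ) dispersion term lowers the barrier, counted from the reactant at its lowest located minimum, by 1.6 kcal/mol. In the next case the dispersion term stays and the basis set changes. With B3LYP-D3(BJ)/def2-SVP as the reference, B3LYP-D3(BJ)/6-31G(d)//B3LYP-D3(BJ)/def2-SVP gives a barrier, counted from the reactant at its lowest located minimum, that is 1.5 kcal/mol higher, in electronic energy in the gas phase. Now that basis set stays and another functional takes its place. With B3LYP-D3(BJ)/def2-SVP as the reference, M06-2X/6-31G(d)//B3LYP-D3(BJ)/def2-SVP gives a barrier, counted from the reactant at its lowest located minimum, that is 3.5 kcal/mol higher, in electronic energy in the gas phase. The final case changes functional and basis set in the same move. With B3LYP-D3(BJ)/def2-SVP as the reference, ωB97M-V/def2-TZVP//B3LYP-D3(BJ)/def2-SVP gives a barrier, counted from the reactant at its lowest located minimum, that is 3.7 kcal/mol higher, in electronic energy in the gas phase.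

Now the barriers, in the same order, with the geometry's own level at the head. There the calculation gives a 38.3 kcal/mol barrier above the reactant at its lowest located minimum, in electronic energy at B3LYP-D3(BJ)/def2-SVP in the gas phase. Removing the dispersion term leaves a 39.9 kcal/mol barrier above the reactant at its lowest located minimum, in electronic energy at B3LYP/def2-SVP//B3LYP-D3(BJ)/def2-SVP in the gas phase. Keeping that term and changing the basis set gives a 39.8 kcal/mol barrier above the reactant at its lowest located minimum, in electronic energy at B3LYP-D3(BJ)/6-31G(d)//B3LYP-D3(BJ)/def2-SVP in the gas phase. The other functional on that basis set gives a 41.8 kcal/mol barrier above the reactant at its lowest located minimum, in electronic energy at M06-2X/6-31G(d)//B3LYP-D3(BJ)/def2-SVP in the gas phase. The final case stands at a 42.0 kcal/mol barrier above the reactant at its lowest located minimum, in electronic energy at ωB97M-V/def2-TZVP//B3LYP-D3(BJ)/def2-SVP in the gas phase.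

The reaction energy remains, and it goes through the levels in the same order. The geometry's own level has a 5.2 kcal/mol reaction energy between the reactant and the product, each at its lowest located minimum, in electronic energy at B3LYP-D3(BJ)/def2-SVP in the gas phase. Removing the dispersion term leaves a 5.3 kcal/mol reaction energy between the reactant and the product, each at its lowest located minimum, in electronic energy at B3LYP/def2-SVP//B3LYP-D3(BJ)/def2-SVP in the gas phase. Keeping that term and changing the basis set gives a 6.0 kcal/mol reaction energy between the reactant and the product, each at its lowest located minimum, in electronic energy at B3LYP-D3(BJ)/6-31G(d)//B3LYP-D3(BJ)/def2-SVP in the gas phase. The other functional on that basis set gives a 5.7 kcal/mol reaction energy between the reactant and the product, each at its lowest located minimum, in electronic energy at M06-2X/6-31G(d)//B3LYP-D3(BJ)/def2-SVP in the gas phase. The final case stands at a 4.0 kcal/mol reaction energy between the reactant and the product, each at its lowest located minimum, in electronic energy at ωB97M-V/def2-TZVP//B3LYP-D3(BJ)/def2-SVP in the gas phase.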